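`Fc1c(F)c(F)c(N2CC[C:6](=[O+:5][O-:9])CC2)c(F)c1F`

Let us begin with the bonds. C6-O9 is the one bond that we have to make, and the drawing marks none to break, while C6-O5 drops to a single bond. Here is the step on the board, with labels on the reacting atoms: `Fc1c(F)c(F)c(N2CC[C:6](=[O+:5][O-:9])CC2)c(F)c1F>>Fc1c(F)c(F)c(N2CC[C:6]3(CC2)[O:9][O:5]3)c(F)c1F`. The step drawn here, read from left to right, is a closure of a carbonyl oxide to a dioxirane.

We read the left-hand side slowly, one atom at a time. It has a six-membered ring with one nitrogen in it, and that nitrogen carries a phenyl ring with five fluorine atoms on it. C6 is the ring carbon across from the nitrogen. Four methylene groups stand between C6 and the nitrogen, two on each side, and the drawing leaves them as they are. C6 is doubly bonded to O5, and O5 is singly bonded to O9. The formal charges sit on the two oxygens: plus on O5, minus on O9. C6 and O9 share no bond on the left.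

Now the right-hand side. The formal charges are gone, and the molecule has gained a three-membered ring of one carbon and two oxygens. The carbon of that ring is C6, so C6 has single bonds to both O5 and O9, and O5 and O9 stay joined to each other.

We have the structures; now we want numbers, and we fix our terms for them. The setting, unless another is named: electronic energy, B3LYP-D3(BJ)/def2-SVP, the gas phase, with a barrier measured from the minimum at the reactant end of the path. Also, charges are IAO charges and bond orders are Wiberg bond orders in the IAO basis.

Where does the transition state lie? 0% of the stretch of the path in which the bonds change lies before the transition state. How far has the bond change come at the transition state? Judged by how far the bond change has come at the transition state, 5% (under 40% early, over 60% late), the transition state is early; the per cent of the stretch says where it lies on the way, which is another measure. Along the path the bonds change in one stage.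

How high is the transition state? The climb comes out as a 20.6 kcal/mol barrier above the minimum at the reactant end of the path, in electronic energy at B3LYP-D3(BJ)/def2-SVP in the gas phase. Right beside it stands an 18.9 kcal/mol barrier above the minimum at the reactant end of the path, in electronic energy at ωB97M-V/def2-TZVP//B3LYP-D3(BJ)/def2-SVP in the gas phase.

The bond to look at now is C6-O9. What length and bond order does it have here? The point at 49% of the stretch of the path in which the bonds change has an electronic energy at B3LYP-D3(BJ)/def2-SVP in the gas phase of 10.2 kcal/mol above the minimum at the reactant end of the path, with 1.76 Å for C6-O9 (bond order 0.67).

C6 is the atom to keep in view, and O9 is its new partner. Then C6-O9 again: what length and bond order does it have now? The point at 96% of that stretch has an energy of -11.6 kcal/mol, with 1.47 Å for C6-O9 (bond order 0.87).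

From the point at 96% of that stretch the energy has 9.7 kcal/mol yet to fall to the minimum at the product end of the path. The step as a whole has a -21.3 kcal/mol reaction energy between the minima at the two ends of the path, in electronic energy at B3LYP-D3(BJ)/def2-SVP in the gas phase.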